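`COC(OC)[C@H:2]1[O:3][O:4][O:5][CH2:1]1`

Find C2-C1 and O4-O5 in this reaction, the two bonds that have to break: `COC(OC)[C@H:2]1[O:3][O:4][O:5][CH2:1]1>>[O:5]=[CH2:1].COC(OC)/[CH:2]=[O+:3]\[O-:4]`. As drawn, from left to right, this step is a cycloreversion of a primary ozonide to a carbonyl oxide and a carbonyl compound. What do you start from? You start from one molecule, a five-membered ring in which O3, O4 and O5 stand in a row, with O3 bonded to C2 and O5 bonded to C1. C1 is a methylene carbon. C2 is a stereocentre as drawn, and it carries one hydrogen and a dimethoxymethyl group, a carbon with two methoxy groups on it. What has to be made? No bond forms between atoms that were apart in the ring, yet C2-O3 rises to a double bond, and so does O5-C1. What do you have at the end? You have two molecules. One is formaldehyde, built from C1 and O5. The other holds the chain C2, O3, O4, and where do its charges sit? O3 bears a formal positive charge and O4 a formal negative one. Every structure stays as optimised in the gas phase; a solvent model changes the energy alone; every barrier is taken from the reactant at its lowest located minimum; every barrier here is an electronic energy at B3LYP-D3(BJ)/def2-SVP. This step's barrier stands at 19.7 kcal/mol in the gas phase and at 17.9 kcal/mol in a conductor-like polarizable continuum model of toluene; that makes a shift of -1.8 kcal/mol. Among the steps counted for the class, 32 in all, this change of medium moves the barrier by -1.6 kcal/mol in the median; -1.8 kcal/mol to -1.2 kcal/mol covers eight of ten steps; this step belongs to those counted and lies at the lower edge of that span. As for a further step of this class, the class's rule gives that step's barrier in the conductor-like model of toluene as the one in the gas phase less 1.6 kcal/mol; the margin on that is 0.4 kcal/mol, the span's greatest distance from the median; the margin is on the shift alone, not on how true the continuum model is. Carried out on this step, the rule gives 19.7 kcal/mol less 1.6 kcal/mol, that is 18.1 kcal/mol, beside 17.9 kcal/mol computed in the conductor-like model of toluene; the gap, 0.2 kcal/mol, lies inside the margin; had nothing been taken off, 1.8 kcal/mol would lie between the two.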